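The question is which bonds change in the step `C[C@]1(C=O)C[C@H:6]2[N:4]=[N:3][C@@H:1]1[CH:8]=[N:2]2>>C[C@]1(C=O)C[CH:6]=[N:2][CH:8]=[CH:1]1.[N:3]#[N:4]`, where its transition state lies and how high its barrier is.

The reactant is a bicycle with two bridgehead carbons, C1 and C6, each bearing one hydrogen. Three bridges of two atoms each join them. One bridge is N3 and N4, linked by a double bond. The second is C8 and N2, also linked by a double bond, with C8 on C1 and N2 on C6. The third holds carbon only: a ring carbon on C1 that carries a methyl group and an aldehyde group, then a methylene group on C6. The two groups thus stand one atom away from C1, and the methylene group stands directly on C6. The bond between that ring carbon and the methylene group is drawn alike on both sides.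

As drawn, two bonds break: C1-N3 and N4-C6. N3 and N4 leave as `[N:3]#[N:4]`, and N3-N4 rises to a triple bond. In the part that stays, C1-C8 rises to a double bond, C6-N2 rises to a double bond, and N2-C8 drops to a single bond. C1 and C6 each keep their hydrogen. The other product, `C[C@@]1(C=O)C=CN=CC1`, is one ring of six atoms.

The step drawn here, read from left to right, is a retro-Diels-Alder loss of dinitrogen from the bicyclic adduct of an azine and an alkene.

The drawing gives the bonds; the energies and the place of the transition state have to come from the calculation. The level is B3LYP-D3(BJ)/def2-SVP in the gas phase and the energies are given in electronic energy, unless something else is named; a barrier is counted from the minimum at the reactant end of the path. By bond order is meant the Wiberg bond order in the IAO basis, by charge the IAO charge.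

The atoms to watch are C1, N3, N4 and C6. At 2% of the stretch of the path in which the bonds change the electronic energy at B3LYP-D3(BJ)/def2-SVP in the gas phase is 1.7 kcal/mol above the minimum at the reactant end of the path, with C1-N3 at 1.60 Å (bond order 0.86), N4-C6 at 1.55 Å (0.88).

Where does the transition state lie? The transition state lies at 27% of the stretch of the path in which the bonds change.

How long are C1-N3 and N4-C6 at that point? At 27% of the stretch of the path in which the bonds change the electronic energy at B3LYP-D3(BJ)/def2-SVP in the gas phase is 7.5 kcal/mol above the minimum at the reactant end of the path, with C1-N3 at 1.87 Å (bond order 0.55), N4-C6 at 1.78 Å (0.60).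

How high is the barrier? The calculation gives a barrier of 7.5 kcal/mol in electronic energy above the minimum at the reactant end of the path at B3LYP-D3(BJ)/def2-SVP in the gas phase. Beside it stands a barrier of 10.8 kcal/mol in electronic energy above the minimum at the reactant end of the path at ωB97M-V/def2-TZVP//B3LYP-D3(BJ)/def2-SVP in the gas phase.

How far have the bond changes come at the transition state? Judged by how far the bond changes have come at the transition state, 38% on average (under 40% early, over 60% late), the transition state is early; the per cent of the stretch says where it lies on the way, which is another measure. The path has a single stage.

Beyond the barrier, the atoms to read are still C1, N3, N4 and C6. At 97% of the stretch of the path in which the bonds change the electronic energy at B3LYP-D3(BJ)/def2-SVP in the gas phase is 21.7 kcal/mol below the minimum at the reactant end of the path, with C1-N3 at 2.51 Å (bond order 0.05), N4-C6 at 2.50 Å (0.05).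

The point at 97% of that stretch is not the path's end: its energy stands 12.2 kcal/mol above the minimum at the product end of the path. The step as a whole has a -33.9 kcal/mol reaction energy in electronic energy between the minima at the two ends of the path at B3LYP-D3(BJ)/def2-SVP in the gas phase.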